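The drawing puts an amino group and an imine nitrogen on one ring carbon, with the ring oxygen next to them: `C=[N:8][C:9]1(N)CC[CH2:1][O:4]1>>C=[N:8][CH2:1]CC[C:9](N)=[O:4]`. The bonds that change in this step: a carbon-nitrogen bond forms, a carbon-nitrogen bond breaks, a carbon-oxygen bond breaks and a carbon-oxygen single bond becomes a double bond; the members of its class, steps that start from one molecule, drawn from two public data sets and recomputed here, share this pattern. The class takes in which changing bonds share an atom and leaves out all else in a structure; in size the members go up to 10 non-hydrogen atoms. The reactant is a saturated ring of five atoms: four carbons and the oxygen O4. Three of the ring carbons are methylene groups, and the fourth, C9, carries no hydrogen. C9 has four single bonds: to O4, to N8, to the amino nitrogen and to a ring methylene. N8 is the imine nitrogen, with a double bond to a terminal methylene carbon and a single bond to C9. C1 is the ring methylene on the far side of O4, bonded to that oxygen and to the next ring methylene. The C1-O4 bond breaks, which opens the ring, and the C9-N8 bond breaks. At the saddle point the reacting atoms C1, O4, C9 and N8 form a ring of four atoms. In the product `C=[N:8][CH2:1]CC[C:9](N)=[O:4]`, a chain of three methylene carbons joins N8 to C9. The C1-N8 bond forms, and C1 now bears the imine nitrogen. C9-O4 rises to a double bond, and C9 now bears that oxygen, the amino group and a chain methylene, which makes a primary amide. Geometries from B3LYP-D3(BJ)/def2-SVP; on them electronic energies in the gas phase, barriers from the minimum at the reactant end of the path. The barrier of this step: 78.2 kcal/mol at M06-2X/def2-TZVP; 74.8 kcal/mol at ωB97M-V/def2-TZVP; the move, -3.4 kcal/mol. Over 128 steps of the class, computed alike, that change has a median of -2.5 kcal/mol; its middle eight tenths run from -3.8 kcal/mol to -1.5 kcal/mol: this step lies inside that span. Take the barrier at M06-2X/def2-TZVP of a next step computed alike and add the median of its class; the barrier at ωB97M-V/def2-TZVP should lie within 1.3 kcal/mol of that: in the class itself that held for eight of ten or more of the steps. This step itself: 78.2 kcal/mol at M06-2X/def2-TZVP against 74.8 kcal/mol at ωB97M-V/def2-TZVP, 3.4 kcal/mol apart; with the median added 75.7 kcal/mol, 0.9 kcal/mol apart: within the allowance. This step belongs to the 128 steps counted.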